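Question: how high is the barrier of the step `COC[N:8]=[N+:1]=[N-:9].c1cc([C:7]#[CH:6])co1>>COC[n:8]1[n:1][n:9][cH:6][c:7]1-c1ccoc1`, and what does its transition state look like?

The forecaster could see the structures, the bonds that change, the level of theory and the medium, and it could see no number of the calculation. The step drawn here, read from left to right, is a 1,3-dipolar cycloaddition of an azide to an alkyne. Partner A is `COC[N:8]=[N+:1]=[N-:9]`, which bears N1, N8 and N9, and partner B is `[CH:6]#[C:7]c1ccoc1`, which bears C6 and C7.

Read off the drawing, partner A is a chain of three nitrogens in which N1 stands between N8 and N9. The methoxymethyl group sits on N8, and N9 is the free end of the chain. Partner B has its triple bond between C7 and C6. The furan ring stands on C7, and C6 bears a hydrogen. Two bonds form, N8-C7 and N9-C6. The product `COCn1nncc1-c1ccoc1` holds a five-membered ring of three nitrogens and two carbons. Partner A brings the three nitrogens and partner B brings the two carbons. The methoxymethyl group and the furan ring end up on neighbouring ring atoms.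

From these structures the forecaster reasoned that the alkyne must bend and the azide must lose its linear geometry. It judged that neither substituent was strongly activating, so it expected a barrier in the range of such concerted additions. The forecaster assumed that both new bonds would form in the same step, and it reasoned that they need not form to the same extent. The forecaster pictured N8-C7 as the bond between the two substituted atoms, and it expected that bond to be the longer and less developed one. The shorter and more advanced bond should be N9-C6, which would join the two unsubstituted ends. The forecaster expected a strongly exothermic step, and it concluded that the transition state should be early.

The answer starts with the geometry of the saddle point, a structure with a single imaginary frequency of 435i cm-1. Of the stretching of the two forming bonds in the imaginary mode, N9-C6 makes up 65%. Two lengths come out of the optimised structure, one for each new bond. On the side that carries both substituents, the optimised structure has an N8-C7 distance of 2.24 Å at the transition state. The forecast of 2.30 Å for N8-C7 came out 0.06 Å too long, which counts as a hit. Between the two terminal atoms, the same structure has an N9-C6 distance of 2.11 Å. The forecast of 2.20 Å for N9-C6 came out 0.09 Å too long, which counts as a hit. For comparison, the ring closes with an N8-C7 distance of 1.37 Å at the product end of the path and an N9-C6 distance of 1.36 Å.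

For the question of how far the bonds have come, charges are IAO charges and bond orders are Wiberg bond orders in the IAO basis, at B3LYP-D3(BJ)/def2-SVP. The two forming bonds stand at a bond order of 0.25 for N8-C7 at the transition state and a bond order of 0.33 for N9-C6. Inside the partners stand a bond order of 2.12 for N1-N9 and a bond order of 2.48 for C7-C6. Counted as progress, N8-C7 has covered 20% of the way to its product bond order, and N9-C6 has covered 25% of the way to its product bond order. On average the two forming bonds stand at 22% of their change in bond order, with a synchronicity of 0.90 at the transition state. N9-C6 and N8-C7 are about equally far along at the transition state. As for the look of the transition state, the blind forecast that the transition state would be early holds: this is an early transition state. Along the path the bonds change in one stage.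

Now the orbitals of the two partners. The gap from the HOMO of partner A to the LUMO of partner B at B3LYP-D3(BJ)/def2-SVP, 6.8 eV, is larger than the gap from the HOMO of partner B to the LUMO of partner A at B3LYP-D3(BJ)/def2-SVP, 5.5 eV.

The energies come last. Unless something else is named, barriers are counted from the separated molecules and given in electronic energy, in the gas phase, at B3LYP-D3(BJ)/def2-TZVP//B3LYP-D3(BJ)/def2-SVP. Over the whole step the calculation gives a -67.5 kcal/mol reaction energy between the separate, relaxed molecules of the two sides, in electronic energy at B3LYP-D3(BJ)/def2-TZVP//B3LYP-D3(BJ)/def2-SVP in the gas phase. The climb to the saddle point splits into the cost of deforming each partner and the attraction between them. The 19.2 kcal/mol of electronic energy to distort partner A, the 8.4 kcal/mol of electronic energy to distort partner B and the electronic interaction energy of -14.9 kcal/mol between them add up to the barrier of 12.7 kcal/mol in electronic energy above the separated molecules at B3LYP-D3(BJ)/def2-SVP in the gas phase. The answer to the question of height is a barrier of 16.7 kcal/mol above the separated molecules, in electronic energy at B3LYP-D3(BJ)/def2-TZVP//B3LYP-D3(BJ)/def2-SVP in the gas phase. The blind forecast of 23.0 kcal/mol for the barrier in electronic energy above the separated molecules at B3LYP-D3(BJ)/def2-TZVP//B3LYP-D3(BJ)/def2-SVP in the gas phase came out 6.3 kcal/mol too high.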